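The two reactants are `[H]/[N:2]=[CH:6]/[C:9](C)=[C:8]=C` and `[H]/N=[CH:7]\N`. In the first, the imine nitrogen N2 is double-bonded to C6, and C6 is bonded to C9. C9 bears a methyl group and is double-bonded to C8, the middle carbon of an allene with a methylene end. In the second, C7 carries the hydrogen H7, an amino group and a doubly bonded imine nitrogen.

Which bonds have to change? The product `[H]/N=[C:7](\N)[C:8](=C)/[C:9](C)=[CH:6]\[NH2:2]` gives the list. C7-C8 forms and N2-H7 forms, while C7-H7 breaks. As drawn, N2-C6 drops to a single bond, C9-C6 rises to a double bond, and C8-C9 drops to a single bond. The reacting atoms H7, C7, C8, C9, C6 and N2 form a ring of six atoms at the transition state.

What would one expect from the structures alone? The forecaster reasoned that the bond from the trigonal carbon to hydrogen is strong and not acidic, and that cleaving it should be the costly part. It reasoned that the two nitrogen groups on that carbon could stabilise a carbene-like centre once the hydrogen is given up to the basic imine nitrogen. The hydrogen transfer was therefore expected to be further along at the saddle point than the new carbon-carbon bond. The forecaster pictured a stretched bond to hydrogen and a carbon-carbon contact that would still be long. The forecaster thought that the new sigma bond, the added conjugation and the loss of the cumulene should make the product side low in energy, and that this would keep the barrier from becoming extreme.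

The RGD1 data set gives the saddle point and the energies: electronic energies at B3LYP-D3/TZVP in the gas phase, each side as the set optimised it, each molecule on its own. Ours, on the set's geometries, are the bond orders (Wiberg, IAO basis) and the IAO charges, at B3LYP-D3(BJ)/def2-SVP. The set assigned the saddle point to this reaction with a trained classifier, and it reports no path followed from it at a DFT level.

How long are the three forming and breaking bonds? The optimised saddle point has C7-C8 at 2.28 Å and N2-H7 at 1.27 Å and C7-H7 at 1.40 Å at the transition state. For the breaking bond, the forecast of 1.40 Å for C7-H7 was exactly right, which counts as a hit. The forecast of 2.15 Å for C7-C8 was 0.13 Å too short, which counts as a hit.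

How far has each bond come? By the bond orders, N2-H7 has made 53% of its change in bond order. Now the carbon-hydrogen and carbon-carbon pair: the forecast that C7-H7 would be further along than C7-C8 at the transition state holds: at the transition state, C7-H7 is further along than C7-C8; by the shares of their change, 56% for C7-H7 and 29% for C7-C8. For the hydrogen's two bonds, at the transition state, C7-H7 and N2-H7 are about equally far along. Over all three, the three forming and breaking bonds have made 46% of their change in bond order on average at the transition state, and the saddle point is central.

How high is the barrier? The calculation finds a barrier of 36.4 kcal/mol above the separate reactants. The blind forecast of 33.0 kcal/mol for the barrier was 3.4 kcal/mol too low.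

How do the two sides compare? The step has a reaction energy that comes to -35.6 kcal/mol. The way back faces a reverse barrier above the product that comes to 72.0 kcal/mol.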